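`Fc1cc(F)cc(-c2cccc[n:3]2)c1.[CH2:7]1[O:2][O:4]1`

Study note, straight from the drawing. The reacting atom on the pyridine side is N3, the nitrogen of a six-membered ring; it carries no hydrogen and no formal charge. One of its two ring neighbours is a carbon with a single hydrogen, and the other is the carbon bearing a phenyl ring with two fluorines, each meta to the link between the rings. The partner is a three-membered ring of C7, O2 and O4, with two hydrogens on C7 and O2 bonded directly to O4. Drawn out: `Fc1cc(F)cc(-c2cccc[n:3]2)c1.[CH2:7]1[O:2][O:4]1>>Fc1cc(F)cc(-c2cccc[n+:3]2[O-:2])c1.[CH2:7]=[O:4]`. The step drawn here, read from left to right, is an oxidation of a pyridine at nitrogen to its N-oxide by a dioxirane.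

The left side holds the pyridine `Fc1cc(F)cc(-c2cccc[n:3]2)c1` and the dioxirane `[CH2:7]1[O:2][O:4]1`. The right side also holds two molecules. One is the N-oxide `[O-:2][n+:3]1ccccc1-c1cc(F)cc(F)c1`, in which O2 is bonded to N3 alone. N3 is drawn with a formal plus charge and three ring-side bonds plus the one to O2 counted in its aromatic drawing, and O2 with a formal minus charge. The other is formaldehyde `[CH2:7]=[O:4]`, built from C7, O4 and the two hydrogens of C7. N3-O2 forms. O2-O4 breaks and O2-C7 breaks, so O2 passes from the three-membered ring to N3 and that ring is gone. O4-C7 rises to a double bond. O4 had two ring partners and ends with C7 as its one partner, with no formal charge. Each of the four molecules is neutral overall.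

A reaction energy is the difference between the separate, relaxed molecules of the two sides; the comparison is of electronic energies in the gas phase; both levels are run on one set of geometries, from B3LYP-D3(BJ)/def2-SVP. From B3LYP/def2-SVP to B3LYP-D3(BJ)/def2-SVP this step's reaction energy goes from -30.3 kcal/mol to -31.6 kcal/mol; the shift is -1.3 kcal/mol. Within the class, over 36 counted steps, the median shift is -0.7 kcal/mol and eight of ten fall between -1.3 kcal/mol and -0.3 kcal/mol; among those counted, this step lies at the lower end of that span. For a further step in this class, the reaction energy at B3LYP-D3(BJ)/def2-SVP is estimated as the one at B3LYP/def2-SVP less 0.7 kcal/mol, with a margin of 0.6 kcal/mol, as far as that span reaches from the median; it is the shift's spread that the margin measures: how near either level comes to the true value is another matter; 0.6 kcal/mol of margin on a median of 0.7 kcal/mol is more than half: what carries to a further step is the direction of the shift more than its size. On this step: -30.3 kcal/mol less 0.7 kcal/mol gives -31.0 kcal/mol; at B3LYP-D3(BJ)/def2-SVP the calculation gives -31.6 kcal/mol, a gap of 0.6 kcal/mol, inside the margin; taken over unchanged, the value at B3LYP/def2-SVP would lie 1.3 kcal/mol from the one at B3LYP-D3(BJ)/def2-SVP.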